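`CC(=O)c1ccc(/[CH:5]=[CH:6]\[CH2:9][N:1]=[N+:8]=[N-:7])cc1`

On the left, C9 is a methylene carbon bearing the azide through N1, and it is joined to C6, one end of a carbon-carbon double bond; the other end, C5, carries a benzene ring with an acetyl group in the para position: `CC(=O)c1ccc(/[CH:5]=[CH:6]\[CH2:9][N:1]=[N+:8]=[N-:7])cc1>>CC(=O)c1ccc([C@H:5]([CH:6]=[CH2:9])[N:7]=[N+:8]=[N-:1])cc1`. The step drawn here, read from left to right, is a [3,3]-sigmatropic shift of an allylic azide (Winstein rearrangement). C5 and C6 each carry one hydrogen, and as drawn the benzene ring on C5 and C9 on C6 stand cis across the double bond. In the azide of the reactant, N8 is the central nitrogen with a formal plus charge, and the terminal nitrogen N7 has the formal minus charge. The new bond N7-C5 joins that terminal nitrogen to the ring-bearing carbon, and N1-C9 breaks. In the same step, C6-C5 drops to a single bond and C9-C6 rises to a double bond. The product, `[CH2:9]=[CH:6][C@H:5]([N:7]=[N+:8]=[N-:1])c1ccc(C(C)=O)cc1`, has four different groups on C5: a hydrogen, the benzene ring, the vinyl group made up of C6 and C9, and the azide through N7. C5 is a stereocentre in the product, drawn with one configuration. C9, bonded to nitrogen on the left, is the methylene end of the vinyl group on the right. In the azide of the product, N7 is the nitrogen bonded to carbon and carries no formal charge, while N1 is terminal and carries the formal minus charge. Every barrier here is an electronic energy at B3LYP-D3(BJ)/def2-SVP; every barrier is taken from the reactant at its lowest located minimum; no structure was relaxed in a solvent model: each such model acts on the gas-phase geometries as they are. For this step a barrier of 26.6 kcal/mol in the gas phase stands beside one of 25.9 kcal/mol in a conductor-like polarizable continuum model of toluene, and the shift is -0.7 kcal/mol. In the class as counted, 140 steps, a median shift of -0.9 kcal/mol is found, and a span of -1.4 kcal/mol to -0.4 kcal/mol for eight of ten; this step belongs to those counted and lies within that span. Turning to a further step of this class, the estimate of the barrier in the conductor-like model of toluene is the value in the gas phase less 0.9 kcal/mol, plus or minus 0.5 kcal/mol, the farthest that the span runs from its median; the margin speaks of the shift alone and leaves open whether the continuum model is right; more than half of the median shift is margin here (0.5 kcal/mol of 0.9 kcal/mol): the direction carries to a further step, the size much less so. With this step's own numbers the rule reads 26.6 kcal/mol less 0.9 kcal/mol, or 25.7 kcal/mol, while the conductor-like model of toluene gives 25.9 kcal/mol; the two lie 0.2 kcal/mol apart, inside the margin; with nothing taken off the gap would be 0.7 kcal/mol.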